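`C[C:8](C)=[N:1]C[N:7]=[C:4]=O>>C[C:8]1(C)[C:4](=O)[N:7]2C[N:1]21`

Which of the atoms around the isocyanate group and the imine group turns more negative on the way up?

The starting chain `C[C:8](C)=[N:1]C[N:7]=[C:4]=O` carries an imine at one end, with two methyl groups on its carbon, and an isocyanate at the other. A single methylene group links the two nitrogen atoms. In the bicyclic compound `C[C:8]1(C)[C:4](=O)[N:7]2C[N:1]21` two bonds form. C8-C4 closes a ring of four atoms that holds the carbonyl group, and N1-N7 closes a ring of three atoms with the methylene carbon. C8-N1 drops to a single bond, and N7-C4 drops to a single bond as well.

Reactant end of the path, transition state, product end: in that order, the labelled atoms' IAO charges, at B3LYP-D3(BJ)/def2-SVP, in e: C8 0.20, 0.08, 0.08; N1 -0.31, -0.15, -0.21; N7 -0.32, -0.30, -0.24; C4 0.49, 0.43, 0.43.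

C8 is the imine carbon, the one that bears the two methyl groups. The calculation finds that among the labelled atoms C8 has become more negative by 0.12 e on the way to the transition state, more than any other. N1 is the imine nitrogen, bonded to C8 on one side and to the methylene group on the other. For this atom, among the labelled atoms N1 has become more positive by 0.16 e on the way to the transition state, more than any other.

Bond by bond, the Wiberg order (IAO basis, at B3LYP-D3(BJ)/def2-SVP) at the reactant end of the path, then at the transition state, then at the product end: C8-C4 0.00, 0.69, 0.91; N1-N7 0.03, 0.40, 0.91; C8-N1 1.87, 1.14, 0.94; N7-C4 1.99, 1.31, 0.99.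

C8-C4 joins the imine carbon to the isocyanate carbon, which keeps its oxygen as the ring carbonyl. C8 is one end of that bond, and N1 sits next to it as the neighbour of C8. At the saddle point the four reacting atoms C8, N1, N7 and C4 make up a ring, and the transition state has a single imaginary frequency of 610i cm-1; of the stretching of the two forming bonds in that mode C8-C4 makes up the largest share, 70%.

Closing the carbonyl ring and the ring of two nitrogen atoms in the same step comes with a barrier in electronic energy above the minimum at the reactant end of the path at ωB97M-V/def2-TZVP//B3LYP-D3(BJ)/def2-SVP in the gas phase that comes to 73.7 kcal/mol.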